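`CN1[CH2:4][CH:9]=[CH:1][CH2:5]1>>Cn1[cH:4][cH:9][cH:1][cH:5]1.[H][H]`

`CN1[CH2:4][CH:9]=[C:1](c2ccco2)[CH2:5]1>>Cn1[cH:4][cH:9][c:1](-c2ccco2)[cH:5]1.[H][H]`

Taken from left to right as drawn, the one reaction is a loss of dihydrogen from a five-membered ring (a 1,4-elimination across the ring) and so is the other.

The single change between the two structures stands at C1: the hydrogen member carries a hydrogen there, the 2-furyl member a 2-furyl group, a five-membered ring with one oxygen, bonded to C1 through the ring carbon next to that oxygen. The left-hand side of each reaction is one molecule, a five-membered ring that runs from a nitrogen bearing a methyl group through C4, C9, C1 and C5 back to the nitrogen. C9 and C1 share a double bond; C4 and C5 are methylene carbons, with H4 on C4 and H5 on C5. The right-hand side of each reaction holds two molecules: dihydrogen and a five-membered ring without H4 and H5. H4-H5 is the new bond. H4-C4 breaks, and C5-H5 breaks. In the ring, C4-C9 and C1-C5 each rise to a double bond, and C9-C1 drops to a single bond. The 2-furyl group stands on C1 on both sides, so on an atom of two of these ring bonds, C1-C5 and C9-C1. C1 is bonded to C5, which gives up H5; C4, which gives up H4, lies two bonds from C1 by way of C9.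

The reaction energies compared are electronic ones, from the single level B3LYP-D3(BJ)/def2-SVP; the same structures, those optimised in the gas phase, are used in both media; which member has the lower, that is the more negative, reaction energy is said only for differences above 1.0 kcal/mol; a reaction energy is, for both members, the difference between the separate, relaxed molecules of the two sides, left-hand side subtracted from right-hand side. The hydrogen member has a reaction energy of 3.6 kcal/mol in the gas phase, the 2-furyl member one of 5.4 kcal/mol; the hydrogen member's reaction energy is the lower of the two, by 1.8 kcal/mol. In a conductor-like polarizable continuum model of acetonitrile the reaction energy of the hydrogen member is 1.4 kcal/mol and that of the 2-furyl member 3.1 kcal/mol, so that the hydrogen member lies 1.7 kcal/mol lower. Subtracting the hydrogen member's reaction energy from the 2-furyl member's gives the energy of a formal exchange: the 2-furyl member's reaction forwards, the hydrogen member's backwards. As the medium changes, the hydrogen member's reaction energy shifts by -2.2 kcal/mol, the 2-furyl member's by -2.3 kcal/mol; that takes the difference from +1.8 kcal/mol to +1.7 kcal/mol: a change of 0.1 kcal/mol. In this class, where 213 pairs of 178 reactions are counted, the median sizes are 1.1 kcal/mol for the shift of a reaction energy and 0.1 kcal/mol for the change of a difference; in eight pairs out of ten the change stays at 0.3 kcal/mol or less; ranking is possible in the gas phase for 88 pairs: in the conductor-like model of acetonitrile the ranking comes out the same in 82, opposite in none, too close to call in 6; this pair was itself counted. On a further pair from this class, the difference in the conductor-like model of acetonitrile can be put equal to the one in the gas phase, a rule that is off by 0.3 kcal/mol or less eight times out of ten; the lower member stays the lower in 82 of 88 pairs that can be ranked; one reaction energy alone shifts by 1.1 kcal/mol in the median, at least double the 0.1 kcal/mol of a difference; the 0.3 kcal/mol reflects how the differences scatter, not how accurate the continuum model is. This pair: a change of 0.1 kcal/mol in the difference, within the 0.3 kcal/mol that covers eight pairs in ten; and the hydrogen member keeps the lower reaction energy from the gas phase to the conductor-like model of acetonitrile.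

How often such an estimate holds was counted on some computed cases of the class; for further cases it may hold less often.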